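Let us put both reactions on the board and read only what is drawn. The hydroxy member is `[CH2:1]=[CH2:4].C[N:5](C)[CH:2](O)[OH:6]>>O[CH:2]=[O:6].C[N:5](C)[CH2:4][CH3:1]`, and the methyl member is `[CH2:1]=[CH2:4].C[N:5](C)[CH:2](C)[OH:6]>>C[CH:2]=[O:6].C[N:5](C)[CH2:4][CH3:1]`. The alkene `[CH2:1]=[CH2:4]` is common to both. In each partner, C2 carries the dimethylamino nitrogen N5, the hydroxyl oxygen O6 with H6 on it, one hydrogen, and one further group. That further group is all we change: a second hydroxyl group in `C[N:5](C)[CH:2](O)[OH:6]`, a methyl group in `C[CH:2]([OH:6])[N:5](C)C`. It sits directly on a reacting atom. C2 is the carbon whose N5-C2 bond breaks, and C2-O6 rises to a double bond. Elsewhere C1-H6 forms, C4-N5 forms, H6-O6 breaks and C1-C4 drops to a single bond. The reacting atoms form a ring of six atoms at the transition state.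

What would one say from the structures alone? The forecaster reasoned that a hydroxyl oxygen on the varied carbon could push electron density toward it as the nitrogen departs. It reasoned that the same oxygen would also stabilise the emerging carbonyl group, which should pull the barrier down. A methyl group was thought to offer only weak help. The forecaster thought that the two geminal oxygens would stabilise the starting molecule and cancel part of the advantage. On balance the forecaster expected the hydroxy member to have the lower barrier.

Before any energy goes on the board, our convention: unless something else is named, an energy here is an electronic energy at ωB97M-V/def2-TZVP on geometries from B3LYP-D3(BJ)/def2-SVP in the gas phase, and a barrier is counted from the complex of the two partners. As to which member: the blind forecast that the hydroxy member would have the lower barrier holds: the barrier in electronic energy above the complex of the two partners at ωB97M-V/def2-TZVP//B3LYP-D3(BJ)/def2-SVP in the gas phase for the methyl member, 34.7 kcal/mol, is higher than that for the hydroxy member, 31.5 kcal/mol. On the size of the gap, the blind forecast of 3.0 kcal/mol for the gap by which the hydroxy member would lie below the other, both barriers taken in electronic energy above the complex of the two partners at ωB97M-V/def2-TZVP//B3LYP-D3(BJ)/def2-SVP in the gas phase, came out 0.2 kcal/mol too small, which counts as a hit. In the calculation, the barrier in electronic energy above the complex of the two partners at ωB97M-V/def2-TZVP//B3LYP-D3(BJ)/def2-SVP in the gas phase of the hydroxy member lies 3.2 kcal/mol below that of the methyl member.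

Now the two saddle points. A word on definitions: the bond orders are of Wiberg's kind, in the IAO basis, at B3LYP-D3(BJ)/def2-SVP. The changed group stands on C2. We ask about N5-C2 and its neighbour C4-N5. In one case, at the transition state of the hydroxy member, N5-C2 is less advanced than C4-N5. Likewise, at the transition state of the methyl member, C4-N5 is further along than N5-C2. For the hydrogen transfer, H6-O6 and C1-H6 are about equally far along at the transition state of the hydroxy member, and H6-O6 and C1-H6 are about equally far along at the transition state of the methyl member. Across the pair, the two members are about the same in the C1-H6 distance, the H6-O6 distance, the N5-C2 distance, the mean share of their change in bond order that the four forming and breaking bonds have made and the synchronicity, all at the transition state. For the position on the path, the transition state is early in both members. One distance remains: C4-N5 at the transition state of the methyl member, 1.76 Å, is shorter than that bond at the transition state of the hydroxy member, 1.84 Å. At the far end of the step, the reaction energy in electronic energy between the minima at the two ends of the path at ωB97M-V/def2-TZVP//B3LYP-D3(BJ)/def2-SVP in the gas phase for the hydroxy member, -22.4 kcal/mol, is lower than that for the methyl member, -11.1 kcal/mol.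

How does the nitrogen-to-alkene distance go with the barrier in this pair?

In this pair the lower barrier in electronic energy above the complex of the two partners at ωB97M-V/def2-TZVP//B3LYP-D3(BJ)/def2-SVP in the gas phase goes with the longer C4-N5 distance at the transition state.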